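In `COC(OC)/[C:6](=[C:9](\C)[CH-:7][N+:8]#[C:10]C)[CH3:3]>>COC(OC)[C:6](/[C:9](C)=[CH:7]\[N:8]=[CH:10]\C)=[CH2:3]`, C3 is a methyl carbon on C6, C6 also bears a dimethoxymethyl group, and C10, the nitrile carbon, bears a methyl group. The step drawn here, read from left to right, is a [1,6] shift of hydrogen from a methyl group, cis to the dipole on the far carbon of the vinyl group, to the nitrile carbon of a C-vinyl nitrile ylide, giving a 2-azatriene. C3 and C10 are the two ends of a six-atom chain that runs through C6, C9, C7 and N8. In the reactant, C6 is double-bonded to C9, and C9 bears another methyl group. C9 is joined to C7, a carbon with one hydrogen and a formal negative charge. C7 is joined to N8, which has a formal positive charge and a triple bond to C10. H3 passes from C3 to C10: H3-C3 breaks and H3-C10 forms. C3-C6 rises to a double bond, which makes C3 a methylene end on C6. C6-C9 drops to a single bond, and C9-C7 rises to a double bond. Nitrogen N8 and carbon C10 are joined by a double bond in the product, and C10 there bears the former H3, its methyl group and N8. The product has no formal charges. The level is B3LYP-D3(BJ)/def2-SVP throughout, and the kind of energy is electronic; the structures are the gas-phase ones throughout, and a solvent model is laid on them in single-point calculations; the zero of every barrier is the reactant at its lowest located minimum. This step's barrier stands at 9.8 kcal/mol in the gas phase and at 11.8 kcal/mol in a conductor-like polarizable continuum model of acetonitrile; the shift with the change of medium is +2.0 kcal/mol. Among the steps counted for the class, 166 in all, the shifts centre on a median of +1.2 kcal/mol, with eight of ten inside +0.8 kcal/mol to +1.5 kcal/mol; this step belongs to those counted and lies above that span. If a further step of this class is in question, to get the barrier in the conductor-like model of acetonitrile, add 1.2 kcal/mol to the one in the gas phase, the margin being 0.4 kcal/mol, the farthest that the span runs from its median; the margin takes up the spread of the shift: how near a continuum model comes to a real solvent is another matter. For the step at hand, 9.8 kcal/mol plus 1.2 kcal/mol gives 11.0 kcal/mol; in the conductor-like model of acetonitrile the calculation finds 11.8 kcal/mol, and that leaves 0.8 kcal/mol, outside the margin; without the 1.2 kcal/mol of the rule the gap is 2.0 kcal/mol.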